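`C=N/[C:2](N)=[C:4](/[C:5](=O)O)[NH2:8]`

Bonds to make and break, by label: C5-C2 and C5-C4, in `C=N/[C:2](N)=[C:4](/[C:5](=O)O)[NH2:8]>>C=N[C:2](N)([C:5](=O)O)[C-:4]=[NH2+:8]`. Its class: steps of two public data sets, computed anew, in which bonds between the same elements form, break and change their order in the same pattern.

The reactant is an open chain with no ring as drawn and no formal charge, and C4-C2 is its one carbon-carbon double bond. C2 carries two nitrogens: an amino group, and another nitrogen that is itself double-bonded to a terminal methylene carbon. C4 carries the amino nitrogen N8 and C5, the carbon of a carboxylic acid group. Neither C2 nor C4 bears a hydrogen.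

The step takes the carboxylic acid group from C4 to the neighbouring atom C2. C5-C2 forms and C5-C4 breaks, so C5 swaps one carbon partner for another and stays attached to its two oxygens throughout. Two further bonds change their order: C4-C2 drops to a single bond and C4-N8 rises to a double bond. Three of the four labelled atoms, C2, C4 and C5, form a ring at the saddle point, and C4-N8 lies outside it.

The product is an isomer of the reactant, and no hydrogen changes place. New in it is the bond from C2 to the acid carbon, which makes C2 a saturated carbon with four neighbours: the two nitrogens, C5 and C4. C4 now has two neighbours, C2 and N8, and bears a formal negative charge. N8, double-bonded to C4, bears a formal positive charge and keeps its two hydrogens. The methylene end stands as drawn on both sides.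

Both barriers are electronic energies in the gas phase, counted from the minimum at the reactant end of the path, on geometries from B3LYP-D3(BJ)/def2-SVP. -0.2 kcal/mol: by so much this step's barrier moves from B3LYP/def2-SVP, 65.1 kcal/mol, to B3LYP-D3(BJ)/def2-SVP, 64.9 kcal/mol. For that change the class's median is -0.1 kcal/mol over 116 steps computed alike; eight of ten lie between -0.6 kcal/mol and +0.3 kcal/mol; this step lies inside that span. The class's median move, -0.1 kcal/mol, is small: what counts on a next step of this class computed alike is the allowance: the barrier at B3LYP/def2-SVP with the median added came within 0.5 kcal/mol of the barrier at B3LYP-D3(BJ)/def2-SVP in eight of ten or more of these steps. For this step the sum is 65.0 kcal/mol and the barrier at B3LYP-D3(BJ)/def2-SVP 64.9 kcal/mol: 0.1 kcal/mol apart, within the allowance; taken as it is, the barrier at B3LYP/def2-SVP misses that at B3LYP-D3(BJ)/def2-SVP by 0.2 kcal/mol; this step is itself among the 116 steps counted.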